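Look at the step as drawn: `CC/[CH:6]=[CH:7]/[CH+]/[CH:9]=[CH:5]/CC>>CC[C@@H:6]1[CH+:7]C=[CH:9][C@H:5]1CC`. You have one bond to make, C6-C5, and nothing to break outright. C6-C7 and C9-C5 are drawn double on the left and single on the right, so each of them drops to a single bond. What else changes in the drawing? The positive charge stands on the unlabelled central carbon on the left and on C7 on the right, and a double bond now joins that central carbon to C9.

The step drawn here, read from left to right, is a 4 pi electrocyclic ring closure of a pentadienyl cation.

What sits on the reacting atoms? An ethyl group on C6 and another on C5. Count round the product and you find a five-membered ring. So what do you need to ask? How close do the two chain ends come at the saddle point, how far has the new bond got, what happens to the two double bonds, and how high is the climb?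

Take the distance. The calculation finds C6-C5 at 2.09 Å at the transition state, against C6-C5 at 1.54 Å at the product end of the path. For the bonding you need a measure: the charges are IAO charges and the bond orders are of Wiberg's kind, in the IAO basis, at B3LYP-D3(BJ)/def2-SVP. The optimised structure has a C6-C5 bond order of 0.43 at the transition state, with a C6-C7 bond order of 1.33 and a C9-C5 bond order of 1.35. C6-C5 has made 40% of its change in bond order, and this is an early transition state. Does anything happen in separate phases? Along the path the bonds change in one stage.

What about the charge on the two carbons that join? You start from 0.04 e on C6 at the reactant end of the path and 0.04 e on C5. The saddle point carries -0.03 e on C6 at the transition state and -0.03 e on C5.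

Now the energy. The level is ωB97M-V/def2-TZVP//B3LYP-D3(BJ)/def2-SVP in the gas phase and the energies are given in electronic energy, unless something else is named; a barrier is counted from the reactant at its lowest located minimum. How high is the climb? The ring closure faces a barrier in electronic energy above the reactant at its lowest located minimum at ωB97M-V/def2-TZVP//B3LYP-D3(BJ)/def2-SVP in the gas phase that comes to 14.6 kcal/mol. And where does the step end? It closes with a -2.8 kcal/mol reaction energy in electronic energy between the separate, relaxed molecules of the two sides at ωB97M-V/def2-TZVP//B3LYP-D3(BJ)/def2-SVP in the gas phase.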